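Begin with the groups on the reacting atoms, which you can read off the drawing: `COC[N:1]=[N+:4]=[N-:9].COB(OC)[C:6]#[CH:5]>>COC[n:1]1[n:4][n:9][cH:5][c:6]1B(OC)OC`. As drawn, from left to right, this step is a 1,3-dipolar cycloaddition of an azide to an alkyne. What does the azide carry? On N1 sits a methoxymethyl group, and from N1 the chain of nitrogens runs through N4 to the end atom N9, with the formal positive charge on N4 and the formal negative charge on N9. And the alkyne? C6 carries a boron atom with two methoxy groups on it, and C5, at the other end of the triple bond, carries a hydrogen. Which atoms join? N1 meets C6 and N9 meets C5: the N1-C6 bond forms, and the N9-C5 bond forms. What is new in the product? You now have a five-membered ring of N1, N4, N9, C5 and C6, with the methoxymethyl group on N1 and the boron group on C6 standing on neighbouring ring atoms, and the formal charges of the azide are gone.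

Electronic energies in the gas phase, barriers from the complex of the two partners; both levels on geometries from B3LYP-D3(BJ)/def2-SVP. At B3LYP-D3(BJ)/def2-SVP this step's barrier is 18.0 kcal/mol, at ωB97M-V/def2-TZVP 23.0 kcal/mol: a move by +5.0 kcal/mol. Among the 34 steps of its class computed alike the median move is +3.9 kcal/mol; between +3.1 kcal/mol and +5.0 kcal/mol lie eight of ten: this step lies at the upper edge of that span. With the median of the class added, the barrier at B3LYP-D3(BJ)/def2-SVP met the one at ωB97M-V/def2-TZVP within 1.1 kcal/mol in eight of ten or more of the counted steps; the same sum and allowance serve for a next step computed alike. With nothing added this step's barrier at B3LYP-D3(BJ)/def2-SVP lies 5.0 kcal/mol from the one at ωB97M-V/def2-TZVP; the class's median brings it to 21.9 kcal/mol, which is 1.1 kcal/mol off: within the allowance. This step is itself among the 34 steps counted.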